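Let us start with what the forecaster had in front of it: the two structures, the bonds that change, the level, the medium and the question. It had no number of the calculation, neither an energy nor a distance. We put the same drawing on the board: `C[C:9](C)=[N:8][CH2:6]C.[H]/[N:3]=[CH:7]/O>>C[C:9](C)(/[N:8]=[CH:6]\C)[CH:7](O)[NH2:3]`. Partner A is `[H]/[N:3]=[CH:7]/O`, which bears N3 and C7, and partner B is `C[CH2:6][N:8]=[C:9](C)C`, which bears H6, C6, N8 and C9.

Now we read the drawing slowly. C9-C7 forms and N3-H6 forms, while C6-H6 breaks. C7-N3 drops to a single bond, C9-N8 drops to a single bond, and C6-N8 rises to a double bond. Going round the reacting atoms C9, C7, N3, H6, C6 and N8, we count a ring of six atoms. C9 carries two methyl groups, C7 carries the hydroxyl group, and C6 carries a methyl group beside H6.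

From these structures the forecaster pictured one cyclic event in which H6 would pass from C6 to N3 while C9-C7 would form. It reasoned that a new carbon-carbon bond at C9 would be costly because of the two methyl groups. It thought that the hydroxyl group on C7 would not make that carbon especially electrophilic. The forecaster argued that the lone pair on N8 should weaken C6-H6 and that N3 should take up H6 readily. It concluded that the barrier should be typical of an unassisted thermal ene process at a fully substituted carbon.

The forecaster expected H6 to move in a roughly synchronous way. It expected C6-H6 to be stretched well beyond its normal length, and it expected N3-H6 to have a similar length. The forecaster assumed a step close to thermoneutral, since by its mistaken tally one imine would be consumed and another would be formed; in fact two carbon-nitrogen double bonds are consumed and only one is formed. It concluded that the transition state should be central between reactants and product.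

We turn to the calculation and take one question at a time. Our terms come first: the level is M06-2X/def2-TZVP//B3LYP-D3(BJ)/def2-SVP in the gas phase and the energies are given in electronic energy, unless something else is named; a barrier is counted from the separated molecules.

We begin with the frontier orbitals of the two molecules. Which pairing of occupied and empty orbital lies closer? The gap from the HOMO of partner A to the LUMO of partner B at B3LYP-D3(BJ)/def2-SVP, 7.8 eV, is larger than the gap from the HOMO of partner B to the LUMO of partner A at B3LYP-D3(BJ)/def2-SVP, 6.9 eV.

What does the climb cost each molecule in distortion? The electronic distortion energy of partner A at B3LYP-D3(BJ)/def2-SVP in the gas phase, 8.3 kcal/mol, is smaller than that of partner B, 53.3 kcal/mol. Once we count in the attraction between the two distorted molecules, the 8.3 kcal/mol of electronic energy to distort partner A, the 53.3 kcal/mol of electronic energy to distort partner B and the electronic interaction energy of -25.6 kcal/mol between them add up to the barrier of 36.0 kcal/mol in electronic energy above the separated molecules at B3LYP-D3(BJ)/def2-SVP in the gas phase. For the height that we carry forward, we write down a barrier in electronic energy above the separated molecules at M06-2X/def2-TZVP//B3LYP-D3(BJ)/def2-SVP in the gas phase that comes to 44.9 kcal/mol. The blind forecast of 35.0 kcal/mol for the barrier in electronic energy above the separated molecules at M06-2X/def2-TZVP//B3LYP-D3(BJ)/def2-SVP in the gas phase was 9.9 kcal/mol too low.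

Now we look at H6 itself, on the side that it leaves. The computed path has a C6-H6 distance of 1.10 Å at the reactant end of the path and then a C6-H6 distance of 1.52 Å at the transition state. The forecast of 1.38 Å for C6-H6 was 0.14 Å too short.

We move across to the nitrogen that receives it. The optimised saddle point has an N3-H6 distance of 1.19 Å. The forecast of 1.32 Å for N3-H6 was 0.13 Å too long.

The carbon-carbon contact still needs a line on the board. Along the path we find a C9-C7 distance of 2.39 Å and then a C9-C7 distance of 1.56 Å at the product end of the path.

Distances alone leave us short of a common scale for all these bonds, so we bring in a second measure. Here the bond orders are of Wiberg's kind, in the IAO basis and the charges are IAO charges, at B3LYP-D3(BJ)/def2-SVP. The three bonds to be made or broken show C9-C7 with a bond order of 0.27 at the transition state, N3-H6 with a bond order of 0.58 and C6-H6 with a bond order of 0.30. The three carbon-nitrogen bonds of the ring show C7-N3 with a bond order of 1.41, C6-N8 with a bond order of 1.38 and C9-N8 with a bond order of 1.51.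

We set these values against the two ends of the path, one bond at a time. C9-C7 has covered 30% of the way to its product bond order. On the nitrogen side, N3-H6 has covered 65% of the way to its product bond order. On the carbon side of H6, C6-H6 has covered 68% of the way to its product bond order. The three forming and breaking bonds have made 54% of their change in bond order on average. As to the place of the saddle point between the two ends, the blind forecast that the transition state would be central holds: the transition state is central.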